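`FC(F)(F)[C:3]1=[C:8](c2ncco2)[CH2:5][N:6]=[N:1][CH2:7]1`

In the ring drawn here, C3 carries a trifluoromethyl group and C8 an oxazole ring, joined through the oxazole carbon that lies between its nitrogen and its oxygen, while C7 is the methylene neighbour of C3 and C5 the methylene neighbour of C8: `FC(F)(F)[C:3]1=[C:8](c2ncco2)[CH2:5][N:6]=[N:1][CH2:7]1>>FC(F)(F)[C:3]([C:8](c1ncco1)=[CH2:5])=[CH2:7].[N:6]#[N:1]`. The step drawn here, read from left to right, is a retro-Diels-Alder loss of dinitrogen from a 3,6-dihydropyridazine to a diene.

The reactant is one neutral molecule, a six-membered ring of four carbons and two adjacent nitrogens. A carbon-carbon double bond joins C3 and C8, and a nitrogen-nitrogen double bond joins N1 and N6. Each methylene carbon is bonded to one ring nitrogen, C5 to N6 and C7 to N1. Neither C3 nor C8 bears a hydrogen.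

The product side holds two separate neutral molecules. One is dinitrogen, made up of N1 and N6 alone. The other is an open-chain diene with the carbon sequence C5, C8, C3, C7 and a methylene group at each end. In this diene the trifluoromethyl group stands on the C3-C7 double bond and the oxazole ring on the C5-C8 double bond.

Two bonds are gone from the reactant: C5-N6 breaks and C7-N1 breaks. Every pair of atoms bonded on the product side is already bonded in the reactant, and what is new lies in the bond orders as drawn. C5-C8 rises to a double bond, and C3-C7 rises to a double bond. C8-C3 drops to a single bond. N1-N6 rises to a triple bond.

One set of geometries, optimised at B3LYP-D3(BJ)/def2-SVP, serves both levels; a reaction energy is the difference between the separate, relaxed molecules of the two sides; the comparison is of electronic energies in the gas phase. From B3LYP/def2-SVP to B3LYP-D3(BJ)/def2-SVP this step's reaction energy goes from -31.2 kcal/mol to -27.4 kcal/mol: a shift of +3.8 kcal/mol. Within the class, over 345 counted steps, the shift has its median at +3.9 kcal/mol; +3.3 kcal/mol to +5.6 kcal/mol holds eight of ten; among those counted, this step lies inside that span. As to a further step of the class, add 3.9 kcal/mol to its reaction energy at B3LYP/def2-SVP to estimate the one at B3LYP-D3(BJ)/def2-SVP, usually to within 1.7 kcal/mol, that span's farthest reach from its median; the margin tells how well the one level can stand in for the other in this class, not how accurate either is. Applied to this step, the rule turns -31.2 kcal/mol into -27.3 kcal/mol (plus 3.9 kcal/mol); the calculation at B3LYP-D3(BJ)/def2-SVP has -27.4 kcal/mol, a gap of 0.1 kcal/mol, inside the margin.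

How often such an estimate holds was counted on some computed cases of the class; for further cases it may hold less often.

With the geometries unchanged, a better level, ωB97M-V/def2-TZVP, gives this step a reaction energy of -35.0 kcal/mol.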